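`[C-:5]#[O+:9].[H]/N=[CH:3]/[NH:1]O`

The bonds to form are C5-C3 and N1-C5, and the bond to break is N1-C3, in the reaction `[C-:5]#[O+:9].[H]/N=[CH:3]/[NH:1]O>>[H]/N=[CH:3]/[C:5](=[O:9])[NH:1]O`. In this step, as in every member of its class, a carbon-carbon bond forms, a carbon-nitrogen bond forms, a carbon-nitrogen bond breaks and a carbon-oxygen triple bond becomes a double bond; the members are steps that start from two molecules, all from a public data set and recomputed here. Of a structure only the changing bonds, and which of them have an atom in common, decide on membership; 10 non-hydrogen atoms is the largest member's size. One molecule, `[C-:5]#[O+:9]`, is carbon monoxide: C5 and O9 share a triple bond, with a formal negative charge on C5 and a formal positive charge on O9, and these two atoms make up the whole molecule. The other molecule, `[H]/N=[CH:3]/[NH:1]O`, is an open chain. Its carbon, C3, bears one hydrogen, a double bond to an unlabelled nitrogen that carries a hydrogen of its own, and a single bond to N1. Besides C3, N1 bears one hydrogen and a hydroxyl group. Both new bonds end at C5, the carbon of the triple bond, and the bond that breaks joins their two partners, C3 and N1. At the saddle point, C3, N1 and C5 form a three-membered ring, and O9 lies outside it. C5-O9 drops to a double bond, and the formal charges are gone. In the product, `[H]/N=[CH:3]/[C:5](=[O:9])[NH:1]O`, C5 is a carbonyl carbon linking C3 and N1; C3 now bears C5 in place of N1, and N1 bears C5 in place of C3. Measured from the separated molecules, the two barriers share one level, B3LYP-D3(BJ)/def2-SVP, which also gave geometries and harmonic frequencies; each gas counts as ideal, 1 atm, 298.15 K; in this class two molecules meet at the saddle point. From electronic to Gibbs free energy a barrier adds three changes: zero-point energy, thermal enthalpy, and entropy times minus the temperature. +10.3 kcal/mol: that is the correction of this step, whose barrier is 65.2 kcal/mol in electronic energy and 75.5 kcal/mol in free energy. +11.1 kcal/mol is the entropy term by itself: where two molecules moved and turned freely, one unit does so at the saddle point, and the rest has become vibration. Over 66 counted steps of the class: a median correction of +10.5 kcal/mol, +9.5 kcal/mol to +11.4 kcal/mol for four in five; this step's correction lies inside that range. Adding 10.5 kcal/mol to the electronic barrier of each of these steps gave the one in free energy to within 1.0 kcal/mol in at least four cases in five: the margin to keep. The rule's answer for this step is 75.7 kcal/mol, the calculated barrier 75.5 kcal/mol; they part by 0.2 kcal/mol: inside the margin. On the same geometries the more reliable ωB97M-V/def2-TZVP gives this step an electronic barrier of 73.0 kcal/mol.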